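In `N[c:1]1[cH:5][n:9][nH][c:8]1N>>N[C:1]1=[CH:5][N:9]2N[C:8]21N` the bond to be made runs between C8 and N9, and those to be reduced in order are C8-C1 and C5-N9. The steps of one class all share one pattern of changing bonds between the same elements; in this step a carbon-nitrogen bond forms, an aromatic carbon-carbon bond becomes a double bond, an aromatic carbon-carbon bond becomes a single bond, two aromatic carbon-nitrogen bonds become single bonds and an aromatic nitrogen-nitrogen bond becomes a single bond; the members are steps that start from one molecule, taken from two public data sets and computed anew. The class takes in which changing bonds share an atom and leaves out all else in a structure; in size the members go up to 10 non-hydrogen atoms. The reactant is a pyrazole, a five-membered aromatic ring of C1, C5, N9, an unlabelled nitrogen bearing hydrogen, and C8. Amino groups stand on C1 and C8, two neighbouring ring carbons. C5 bears one hydrogen and N9 bears none. N9 lies next to C5 and to the hydrogen-bearing nitrogen, and C8 lies next to that same nitrogen and to C1, with that nitrogen between C8 and N9. The new bond C8-N9 closes across the ring. C8-C1 drops to a single bond, C5-N9 drops to a single bond, and C1-C5 rises to a double bond. The product is a fused bicycle: the new bond is shared by a three-membered ring of C8, N9 and the hydrogen-bearing nitrogen and a four-membered ring of C8, C1, C5 and N9. C8 is now a saturated carbon bonded to both ring nitrogens, C1 and its amino group. N9 now has three ring bonds, and the new double bond carries the amino group on C1 and the hydrogen on C5. Both barriers are electronic energies in the gas phase, counted from the minimum at the reactant end of the path, on geometries from B3LYP-D3(BJ)/def2-SVP. This step's barrier is 94.6 kcal/mol at B3LYP-D3(BJ)/def2-SVP and 90.2 kcal/mol at ωB97M-V/def2-TZVP: it moves by -4.4 kcal/mol. The 55 steps of its class computed alike show -5.1 kcal/mol in the median for that change, eight of ten between -5.6 kcal/mol and -4.1 kcal/mol: this step lies inside that span. For a next step computed alike expect the barrier at ωB97M-V/def2-TZVP within 1.0 kcal/mol of its barrier at B3LYP-D3(BJ)/def2-SVP plus the class's median: in the class itself that held for eight of ten or more of the steps. Taken as it is, this step's barrier at B3LYP-D3(BJ)/def2-SVP misses the one at ωB97M-V/def2-TZVP by 4.4 kcal/mol; with the median added the sum reads 89.5 kcal/mol and misses by 0.7 kcal/mol: within the allowance. This step is itself among the 55 steps counted.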